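Which groups sit on the reacting atoms? You can read them off the drawing: `CO[B:1](OC)[CH2:5]/[CH:8]=[CH:3]/Cl.FC(F)[CH:7]=[O:9]>>CO[B:1](OC)[O:9][C@H:7](C(F)F)[C@@H:3](Cl)[CH:8]=[CH2:5]`. As drawn, from left to right, this step is an allylboration of an aldehyde.

Take the left side. In `CO[B:1]([CH2:5]/[CH:8]=[CH:3]/Cl)OC`, boron B1 carries two methoxy groups and the methylene carbon C5. C5 is joined to C8, a double bond links C8 to C3, and C3 bears a chlorine, drawn trans to C5 across that double bond. Its partner, `[O:9]=[CH:7]C(F)F`, is an aldehyde: C7 is double-bonded to O9 and carries one hydrogen and a difluoromethyl group. And the right side? There you find one molecule, `[CH2:5]=[CH:8][C@H:3](Cl)[C@H:7]([O:9][B:1](OC)OC)C(F)F`, in which B1 holds three oxygens: those of the two methoxy groups and O9. C7 now bears O9, a hydrogen, the difluoromethyl group and C3, and C3 bears the chlorine, a hydrogen, C7 and C8. Both C3 and C7 are drawn with a defined configuration. What is new? C3-C7 forms, joining the two carbon skeletons, and B1-O9 forms. What is gone? C5-B1 breaks. The double bonds change places too: C3-C8 drops to a single bond, C8-C5 rises to a double bond, and O9-C7 drops to a single bond, which leaves a vinyl group on C3 with C5 as its methylene end.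

The energies are electronic, in the gas phase; reaction energies are differences between the separate, relaxed molecules of the two sides; only the level of the energy changes: the geometries are those of B3LYP-D3(BJ)/def2-SVP. At B3LYP-D3(BJ)/def2-SVP this step's reaction energy is -53.7 kcal/mol; at B3LYP-D3(BJ)/def2-TZVP it is -46.4 kcal/mol: the reaction energy shifts by +7.3 kcal/mol. Over 98 counted steps of this class, the same change of level shifts the reaction energy by +6.1 kcal/mol in the median, by +5.1 kcal/mol to +6.9 kcal/mol in eight of ten; this step is among those counted and lies over that span. For a further step of this class, the class's rule gives its reaction energy at B3LYP-D3(BJ)/def2-TZVP as the one at B3LYP-D3(BJ)/def2-SVP plus 6.1 kcal/mol, give or take 1.0 kcal/mol, as far as that span reaches from the median; such a margin covers the move from one level to the other and says nothing of the error left at the second. Applied to this step, the rule turns -53.7 kcal/mol into -47.6 kcal/mol (plus 6.1 kcal/mol), where B3LYP-D3(BJ)/def2-TZVP gives -46.4 kcal/mol; 1.2 kcal/mol apart, outside the margin.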